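Which bonds change in `CC(=O)[N-:1]/[N+:6](C)=[N:2]/C.CC(=O)O[CH:3]=[CH2:9]>>CC(=O)O[C@H:3]1[N:1](C(C)=O)[N:6](C)[N:2](C)[CH2:9]1`, what sits at the reacting atoms, and what barrier does the calculation give for this step?

The bonds to be made are N2-C9 and N1-C3; N2-N6 drops to a single bond, C9-C3 drops to a single bond, and no bond breaks as drawn. As drawn, from left to right, this step is a 1,3-dipolar cycloaddition of an azimine to an alkene.

The azimine, `C/[N:2]=[N+:6](\C)[N-:1]C(C)=O`, is a chain of three nitrogen atoms: N1, N6 and N2. N1 carries the acetyl group and the formal negative charge. N6, the middle atom, carries a methyl group and the formal positive charge; it is joined to N1 by the single bond N6-N1 and to N2 by the double bond N2-N6. N2, at the other end of the chain, carries a methyl group of its own.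

The alkene, `[CH2:9]=[CH:3]OC(C)=O`, is vinyl acetate. C3 carries one hydrogen and, through its oxygen, the acetoxy group; C9 is a methylene end with two hydrogens. The two ends of the azimine are the atoms that meet the alkene: N1 meets C3, the carbon with the acetoxy group, and N2 meets C9, the methylene end. At the saddle point the reacting atoms N1, N6, N2, C9 and C3 form a ring of five atoms, and the transition state is exo.

The product, `CC(=O)O[C@@H:3]1[CH2:9][N:2](C)[N:6](C)[N:1]1C(C)=O`, has a new five-membered ring of three nitrogen atoms and two carbon atoms. N1 now bears the acetyl group and C3, C3 bears the acetoxy group, a hydrogen and N1, and C9 is a ring methylene group bonded to N2. All three nitrogen atoms are neutral as drawn.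

The geometries come from B3LYP-D3(BJ)/def2-SVP; the barriers, electronic energies in the gas phase, count from the separated molecules. 15.4 kcal/mol at B3LYP/def2-SVP, 6.1 kcal/mol at B3LYP-D3(BJ)/def2-SVP: this step's barrier moves by -9.3 kcal/mol between the two. The class's own record, 162 steps computed alike: a median move of -10.3 kcal/mol, eight of ten from -11.6 kcal/mol to -8.5 kcal/mol: this step lies inside that span. For a next step of this class computed alike: add the class's median to the barrier at B3LYP/def2-SVP and allow for 1.8 kcal/mol: in eight of ten or more of these steps the sum lay that near the barrier at B3LYP-D3(BJ)/def2-SVP. For this step too the sum came within the allowance: 5.1 kcal/mol, 1.0 kcal/mol from its barrier at B3LYP-D3(BJ)/def2-SVP; with nothing added the two barriers lie 9.3 kcal/mol apart; this step is itself among the 162 steps counted. This step's barrier is better taken from ωB97M-V/def2-TZVP, which on the same geometries gives 13.3 kcal/mol.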